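Notes to self on what "the barrier" means. Start from the drawing, `CC1(C)[CH:2]=[CH:7][CH:1]=[CH:4]1.COC(=O)[CH:6]=[CH2:9]>>COC(=O)[C@H:6]1[C@H:4]2C(C)(C)[C@H:2]([CH:7]=[CH:1]2)[CH2:9]1`. C6 carries the ester group, C9 beside it is a plain methylene end, and C2 and C4 are both bonded to the ring carbon that holds the two methyl groups. C7 and C1, the inner ring carbons, carry only hydrogen. The step drawn here, read from left to right, is a Diels-Alder reaction. Reading the two sides against each other: C2-C9 forms and C4-C6 forms, so the ester carbon ends up joined to C4. C2-C7 and C1-C4 drop to single bonds, C9-C6 drops to a single bond, and C7-C1 rises to a double bond. At the transition state the reacting atoms form a ring of six atoms, and the saddle point in question is the exo one.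

Open questions for this one saddle point. How high is the barrier? Counted from what? How much of the number hangs on the level of theory, with the geometries held? Does a continuum solvent move it?

Unless something else is named, an energy here is an electronic energy at ωB97M-V/def2-TZVP on geometries from B3LYP-D3(BJ)/def2-SVP in the gas phase and a barrier is counted from the separated molecules. On that convention the calculation arrives at a 20.3 kcal/mol barrier at ωB97M-V/def2-TZVP//B3LYP-D3(BJ)/def2-SVP in the gas phase, in electronic energy, above the separated molecules.

Next, the zero. Two partners give two starting points: the separated molecules and the complex they form. The same saddle point carries a 24.9 kcal/mol barrier at ωB97M-V/def2-TZVP//B3LYP-D3(BJ)/def2-SVP in the gas phase, in electronic energy, above the complex of the two partners. How far apart do the two zeros lie? Counted from the complex of the two partners the barrier in electronic energy at B3LYP-D3(BJ)/def2-SVP in the gas phase is 6.9 kcal/mol higher than counted from the separated molecules. The depth of the complex is no sharp number here: in a double-zeta basis close partners borrow each other's basis functions, and that lowers both the complex and the transition state by a few kcal/mol against the separated molecules.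

Now keep the geometries and swap the level. The barrier in electronic energy above the separated molecules in the gas phase, always with the saddle point and the minima on both sides as optimised at B3LYP-D3(BJ)/def2-SVP, comes to 13.7 kcal/mol at B3LYP-D3(BJ)/def2-SVP, 13.3 kcal/mol at B3LYP-D3(BJ)/6-31G(d), 18.4 kcal/mol at B3LYP-D3(BJ)/def2-TZVP, 14.8 kcal/mol at PBE0-D3(BJ)/def2-TZVP and 20.3 kcal/mol at ωB97M-V/def2-TZVP. Each of these can also be set against the geometry's own level. Set against B3LYP-D3(BJ)/def2-SVP, B3LYP-D3(BJ)/6-31G(d)//B3LYP-D3(BJ)/def2-SVP moves the barrier, counted from the separated molecules, by 0.4 kcal/mol: the two values count as about the same; both barriers are in electronic energy in the gas phase. Next, set against B3LYP-D3(BJ)/def2-SVP, B3LYP-D3(BJ)/def2-TZVP//B3LYP-D3(BJ)/def2-SVP raises the barrier, counted from the separated molecules, by 4.7 kcal/mol; both barriers are in electronic energy in the gas phase. Then, set against B3LYP-D3(BJ)/def2-SVP, PBE0-D3(BJ)/def2-TZVP//B3LYP-D3(BJ)/def2-SVP raises the barrier, counted from the separated molecules, by 1.1 kcal/mol; both barriers are in electronic energy in the gas phase.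

Last, the medium. One solvent with its two continuum models: at B3LYP-D3(BJ)/def2-SVP, in electronic energy, a conductor-like polarizable continuum model of acetonitrile in place of the gas phase moves the barrier, counted from the separated molecules, by 0.8 kcal/mol: the two values count as about the same; at B3LYP-D3(BJ)/def2-SVP, in electronic energy, the SMD (solvation model based on density) continuum model of acetonitrile in place of the gas phase raises the barrier, counted from the separated molecules, by 1.2 kcal/mol. The other solvent, again with both: at B3LYP-D3(BJ)/def2-SVP, in electronic energy, a conductor-like polarizable continuum model of toluene in place of the gas phase moves the barrier, counted from the separated molecules, by 0.5 kcal/mol: the two values count as about the same; at B3LYP-D3(BJ)/def2-SVP, in electronic energy, the SMD (solvation model based on density) continuum model of toluene in place of the gas phase raises the barrier, counted from the separated molecules, by 1.3 kcal/mol.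

Now where the step leads. The path ends with a -24.7 kcal/mol reaction energy at ωB97M-V/def2-TZVP//B3LYP-D3(BJ)/def2-SVP in the gas phase, in electronic energy, between the minima at the two ends of the path. The same path carries a -20.1 kcal/mol reaction energy at B3LYP-D3(BJ)/def2-SVP in the gas phase, in electronic energy, between the minima at the two ends of the path.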